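Which groups sit on or next to the reacting atoms in `[CH:5]#[N+:2][CH2-:8].C/[CH:9]=[CH:4]/C(F)(F)F>>C[C@H:9]1[CH:5]=[N:2][CH2:8][C@@H:4]1C(F)(F)F`? Two molecules stand on the left. One, `[CH:5]#[N+:2][CH2-:8]`, is a chain of three heavy atoms, C5, N2 and C8, and it carries no substituent: C5 bears one hydrogen, C8 bears two hydrogens and the central N2 bears none. The other, `C/[CH:9]=[CH:4]/C(F)(F)F`, has a double bond between C9 and C4, drawn trans. C9 bears one hydrogen and a methyl group. C4 bears one hydrogen and a trifluoromethyl group. These two groups are the whole substitution of the step. Each stands directly on a reacting carbon, and each stands next to the other reacting carbon of the alkene.

As drawn, from left to right, this step is a 1,3-dipolar cycloaddition of a nitrile ylide to an alkene.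

Where do the formal charges stand? N2 carries a formal positive charge and C8 a formal negative charge, and C5 is tied to N2 by a triple bond. The alkene carries no formal charge.

Which new bonds form? There are two, and both belong to the same step. C5-C9 forms, joining the hydrogen-bearing end of the chain to the carbon with the methyl group. C8-C4 forms, joining the methylene end of the chain to the carbon with the trifluoromethyl group. Both ends of the chain are thus tied to the alkene, so a ring closes.

What becomes of the bonds already present? C9-C4 drops to a single bond. N2-C8 is drawn single on both sides of the arrow. No bond is drawn as breaking, and every atom of both molecules stays in the product.

What does the product look like? It is `C[C@H:9]1[CH:5]=[N:2][CH2:8][C@@H:4]1C(F)(F)F`, a five-membered ring that runs C9, C5, N2, C8, C4 and back to C9. The ring holds one double bond, between C5 and N2, and it carries no formal charge. C5 keeps its one hydrogen, and C8 keeps its two. C9 and C4 are neighbours in the ring, each with one hydrogen and its own group, and both are drawn as stereocentres.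

How far have C5-C9 and C8-C4 come at the saddle point, and where does that stand among the steps of this class?

A bond's progress is the share made of its change in Wiberg bond order from end to end of the path; the energies, electronic, in the gas phase, at B3LYP-D3(BJ)/def2-SVP, count from the complex of the two partners. 7.9 kcal/mol is the barrier, -66.1 kcal/mol the reaction energy. At the saddle point C5-C9 measures 2.35 Å (bond order 0.26) and C8-C4 measures 2.56 Å (bond order 0.20).

The 166 steps of its class, computed alike, have a median of 23% for how far the two forming bonds have come at the saddle point, and eight of ten lie between 17% and 27%; here it is 23% on the mean: this step lies inside that span. Cut in two at their median reaction energy, -61.9 kcal/mol, these steps part so: the more downhill half has its saddle points at a median of 22%, the other half at 24%: in this class the bonds have come less far at the saddle points of the more downhill steps; this step is of the more downhill half. Its class beside two others computed alike, in the order of their median reaction energies; each gives that median and the median of how far the bonds have come at the saddle points: this step's class, 166 steps: -61.9 kcal/mol, 23%; a [2+2] cycloaddition of two ketenes to a cyclobutane-1,3-dione, 68 steps: -27.8 kcal/mol, 39%; a cheletropic loss of carbon monoxide from a cyclic ketone to a diene, 333 steps: +28.4 kcal/mol, 58%. A next step of this step's class has 6 points to allow for around the class's median: eight of ten or more of its steps keep within that; less far the more downhill that next step is. For steps of this kind the more reliable ωB97M-V/def2-TZVP puts the reaction energy about 8 kcal/mol lower than B3LYP-D3(BJ)/def2-SVP does, which would make it about -74 kcal/mol for this step. At ωB97M-V/def2-TZVP the median reaction energy for this step's class would be about -70 kcal/mol in place of -61.9 kcal/mol.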